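Which bonds change in this step, and how high is its barrier: `C(c1ccccc1)OC(N1CCC(CC1)N1CCC([C:4](=[CH2:6])c2ccc(S(=O)(c3ccc(cc3)OC)=O)cc2)CC1)=O.C[C:2](C)C>>c1cc(ccc1S(c1ccc(cc1)OC)(=O)=O)[C:4](C1CCN(C2CCN(C(OCc3ccccc3)=O)CC2)CC1)[CH2:6][C:2](C)(C)C`?

Let us read the drawing. In the substrate, C4 carries a benzene ring with a sulfonyl group in the para position. It also carries a carbon of a piperidine ring, whose nitrogen holds a second piperidine ring with a benzyloxycarbonyl group on its own nitrogen. C6 is a methylene carbon with two hydrogens and no other group. In the tert-butyl radical, C2 carries three methyl groups and the unpaired electron. In kind, the step is an attack of a carbon radical on the methylene carbon of a vinyl arene.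

Comparing the two sides, C6-C2 forms and C6-C4 becomes a single bond. In the product C4 is the radical carbon, bonded to the benzene ring, the piperidine ring and C6, while C6 sits between C4 and C2.

That leaves three questions. How long is the forming bond at the transition state? How far has the double bond stretched there? What is the barrier, and where does the step finish?

The calculation places C6-C2 at 2.29 Å in the transition state, next to C6-C4 at 1.36 Å in the transition state. For scale, the optimised structures show a C6-C4 length of 1.33 Å at the reactant end and C6-C4 at 1.50 Å at the end of the path. The new bond appears with C6-C2 measuring 1.56 Å at the path's end.

To put energies on this, gas-phase electronic energy is meant, measured from the two partners' complex. A neural network potential named OrbMol v2 gave the coordinates and energies. The calculation arrives at an 8.6 kcal/mol barrier. For the whole step there is a reaction energy that comes to -20.9 kcal/mol from start to end of the path. The barrier starts from a single conformer and arrangement of the partners, and a lower one may exist. The potential approximates ωB97M-V in def2-TZVPD.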